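Start with the groups in the drawing `C[C:10]([CH3:9])=[C:4](C)[N-:3][N+:5]#[C:7]c1ccc(F)cc1>>C[C:10](=[CH2:9])/[C:4](C)=[N:3]\[N:5]=[CH:7]\c1ccc(F)cc1`: C7 carries a para-fluorophenyl ring, N3 is bonded to C4, C4 bears a methyl group, and C10, double-bonded to C4, bears two methyl groups, one of which is C9 with its hydrogen H9. The step drawn here, read from left to right, is a [1,6] shift of hydrogen from a methyl group, cis to the dipole on the far carbon of the vinyl group, to the nitrile carbon of an N-vinyl nitrile imine, giving an azine. This shift is one of two rival steps of this nitrile imine, and this calculation does not show it to beat the other, ring closure to a 4H-pyrazole. The reactant `C[C:10]([CH3:9])=[C:4](C)[N-:3][N+:5]#[C:7]c1ccc(F)cc1` carries its formal charges on neighbouring atoms: minus on N3, plus on N5. N5 is tied to C7 by a triple bond, and C7 has the aryl ring as its only substituent. C4 and C10 share the double bond of the vinyl unit, and this unit is attached to N3 through C4. Counting along the chain from C9 through C10, C4, N3 and N5 to C7 gives six atoms, with H9 on one end of that chain and the receiving carbon at the other. In the step the H9-C9 bond breaks and the H9-C7 bond forms. C9-C10 rises to a double bond, C4-N3 rises to a double bond, C10-C4 drops to a single bond, and N5-C7 goes from triple to double. In the product `[CH2:9]=[C:10](C)/[C:4](C)=[N:3]\[N:5]=[CH:7]\c1ccc(F)cc1` the formal charges are gone, C9 is a methylene end, and C7 bears the former H9 beside the fluorophenyl ring. Barriers from the reactant at its lowest located minimum, in electronic energy, in the gas phase, on geometries optimised at B3LYP-D3(BJ)/def2-SVP. Between M06-2X/def2-TZVP and ωB97M-V/def2-TZVP this step's barrier moves by -3.6 kcal/mol: from 25.8 kcal/mol to 22.2 kcal/mol. The median move among 99 steps of its class computed alike is -1.9 kcal/mol; the middle eight tenths reach from -3.8 kcal/mol to -1.4 kcal/mol: this step lies inside that span. Take the barrier at M06-2X/def2-TZVP of a next step computed alike and add the median of its class; the barrier at ωB97M-V/def2-TZVP should lie within 1.9 kcal/mol of that: in eight of ten cases or more a counted step stayed within the allowance. Left as it stands, this step's 25.8 kcal/mol at M06-2X/def2-TZVP lies 3.6 kcal/mol from its barrier at ωB97M-V/def2-TZVP; once the median is added the distance is 1.7 kcal/mol (the sum: 23.9 kcal/mol): within the allowance. This step is one of the 99 steps counted.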